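A: Start with the bonds. In `FC(F)[C:3]#[C:1][CH2:5][O:8][CH:2]=[CH2:9]` one new bond, C9-C3, forms, and one bond, O8-C5, breaks. The outcome is `FC(F)[C:3]([CH2:9][CH:2]=[O:8])=[C:1]=[CH2:5]`.

B: Let me place the atoms. C9 is the terminal methylene carbon of the vinyl group, and C2 carries the ether oxygen O8. O8 is bonded to the methylene carbon C5, C5 to the alkyne carbon C1, and C1 to C3. C3 holds the difluoromethyl group.

A: Yes. Four other bonds are redrawn. C2-O8 rises to a double bond, which gives the aldehyde. C5-C1 rises to a double bond as well. C9-C2 drops to a single bond. The triple bond C1-C3 is drawn as a double bond in the product, so C3, C1 and C5 make up an allene.

B: Count the chain for me: C9, C2, O8, C5, C1, C3. When the two ends meet, what ring do the reacting atoms make?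

A: At the transition state the reacting atoms form a ring of six atoms.

B: Then my questions. Where on the path does the transition state lie? How high is it? And do the bond that forms and the bond that breaks change together, or one after the other?

A: Two conventions are needed for that. For the bonds, by bond order is meant the Wiberg bond order in the IAO basis, by charge the IAO charge. For the energies, the level is B3LYP-D3(BJ)/def2-SVP in the gas phase and the energies are given in electronic energy, unless something else is named; a barrier is counted from the minimum at the reactant end of the path.

B: Go to the top of the path, then. What I want to look at there is the gap between the two carbon ends, and the state of the carbon-oxygen link next to it.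

A: In the calculation, at 35% of the stretch of the path in which the bonds change the electronic energy at B3LYP-D3(BJ)/def2-SVP in the gas phase is 23.7 kcal/mol above the minimum at the reactant end of the path, with C9-C3 at 1.99 Å (bond order 0.43), O8-C5 at 1.54 Å (0.77).

B: Is that point the saddle point itself?

A: It is: the transition state comes at 35% of the stretch of the path in which the bonds change.

B: And how does that position count, judged by the bonds?

A: Judged by how far the bond changes have come, the transition state is early.

B: Give me the height as a barrier, and say what the second method makes of the same geometry.

A: The path itself has a barrier in electronic energy above the minimum at the reactant end of the path at B3LYP-D3(BJ)/def2-SVP in the gas phase that comes to 23.7 kcal/mol. A single-point energy on that geometry yields a barrier in electronic energy above the minimum at the reactant end of the path at ωB97M-V/def2-TZVP//B3LYP-D3(BJ)/def2-SVP in the gas phase that comes to 27.6 kcal/mol.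

B: Now move on to the product end. There I look at the same two contacts again: what is the separation of oxygen and methylene carbon, and what has become of the carbon-carbon contact?

A: Close to the end, at 97% of the stretch of the path in which the bonds change the electronic energy at B3LYP-D3(BJ)/def2-SVP in the gas phase is 7.9 kcal/mol below the minimum at the reactant end of the path, with C9-C3 at 1.55 Å (bond order 0.93), O8-C5 at 2.33 Å (0.06).

B: Is there any minimum between the two ends, or any second hump?

A: The path has a single stage.

B: That leaves my last question, the sequence of the two bond changes within that passage. Where does each one reach its midpoint?

A: The computed bond orders locate both: C9-C3 is half changed at 38% of the stretch of the path in which the bonds change, and O8-C5 is half changed at 59% of that stretch.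

B: And stated as an order?

A: Along the path O8-C5 lags behind C9-C3.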